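The groups at the reacting atoms can be read directly from the reaction as drawn, `Brc1ccc(-c2cc[n:8]cc2)cc1.[CH2:7]1[O:5][O:6]1>>Brc1ccc(-c2cc[n+:8]([O-:5])cc2)cc1.[CH2:7]=[O:6]`. The step drawn here, read from left to right, is an oxidation of a pyridine at nitrogen to its N-oxide by a dioxirane.

The first reactant, `Brc1ccc(-c2cc[n:8]cc2)cc1`, is a pyridine ring with a phenyl ring on the carbon opposite N8, and that phenyl ring carries a bromine atom at its own para position. N8 is a ring nitrogen with no substituent and no formal charge, and each of its two ring neighbours is a carbon bearing one hydrogen. The second reactant, `[CH2:7]1[O:5][O:6]1`, is the parent dioxirane, a three-membered ring made up of the methylene carbon C7 and the two oxygens O5 and O6. C7 carries two hydrogens beside its bonds to O5 and O6, and the two oxygens are also bonded to each other.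

The oxygen transferred to the nitrogen is O5. N8-O5 forms as the one new bond, while two bonds break: O5-O6 and O5-C7. O6-C7 rises to a double bond. In the product `[O-:5][n+:8]1ccc(-c2ccc(Br)cc2)cc1`, N8 now bears O5, with a formal positive charge on N8 and a formal negative charge on O5. The other product, `[CH2:7]=[O:6]`, is formaldehyde, in which C7 keeps its two hydrogens and O6 is its carbonyl oxygen.

On geometries from B3LYP-D3(BJ)/def2-SVP throughout: electronic energies in the gas phase, with barriers from the separated molecules. From M06-2X/def2-TZVP to ωB97M-V/def2-TZVP this step's barrier goes from 24.3 kcal/mol to 20.9 kcal/mol: by -3.4 kcal/mol. That move has a median of -3.4 kcal/mol in its class (33 steps computed alike) and runs from -3.6 kcal/mol to -3.2 kcal/mol in eight of ten: this step lies inside that span. The barrier at ωB97M-V/def2-TZVP of a next step computed alike is estimated by its barrier at M06-2X/def2-TZVP with the class's median added, give or take 0.2 kcal/mol: of the steps counted, eight of ten or more bear that out. This step's own barriers, 24.3 kcal/mol at M06-2X/def2-TZVP and 20.9 kcal/mol at ωB97M-V/def2-TZVP, differ by 3.4 kcal/mol; after the median is added the sum, 20.9 kcal/mol, stands 0.0 kcal/mol away, within the allowance. This step is one of the 33 steps counted.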